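The forecaster had the drawn structures, the list of bonds that change, and nothing numerical. The reactant is `C[CH:7]1C[O:2][CH2:5]1`, a four-membered ring ether with a methyl group on C7. The product is `C[CH2:7]C[O+:2]=[CH-:5]`, an open chain in which C5 is bonded to O2 and to one hydrogen only. Between the two drawings C7-C5 breaks, C5-H5 breaks and C7-H5 forms. H5 sits on C5 in the reactant and on C7 in the product. The three reacting atoms, C5, C7 and H5, make up a three-membered ring at the saddle point. What no drawing tells is how high the barrier stands and where the three atoms sit at the top of it.

On the barrier, the forecaster reasoned backward from the product side. It thought of the step as the reverse of a divalent carbon inserting into a carbon-hydrogen bond. The product should lie well above the reactant, the forecaster argued, since a carbon-carbon single bond is traded for a divalent carbon. Lone-pair donation from O2 and the opening of the small ring were expected to soften that cost without removing it. The forecaster reasoned that the same donation would make the divalent carbon less eager to insert, so the back reaction should have a barrier of its own. Closing a four-membered ring was expected to add to that. The forward barrier was guessed as the energy of the product plus this reverse barrier.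

On the look of the transition state, the forecaster argued that a step with so costly a product should have a saddle point close to the product side. C7-C5 was expected to be largely broken, with H5 bridging the two carbons. The forecaster thought that H5 would sit nearer to C7, so C5-H5 should be stretched substantially. For C7-C5, the forecaster reasoned that the tether through O2 and the neighbouring methylene group would keep C5 from moving away from C7, and that the bridging hydrogen would do the same. The distance was therefore expected to be beyond a single bond but short of the open chain's separation.

The saddle point and the energies at ωB97X-D3/def2-TZVP are those of the data set of Grambow, Pattanaik and Green: electronic energies with zero-point energy in the gas phase, each side as the set optimised it. The set checked that the motion of the imaginary mode fits the bonds that change and reports no path followed down from the saddle point. Bond orders (Wiberg, IAO basis) and IAO charges are ours, at B3LYP-D3(BJ)/def2-SVP on the set's geometries, as is any energy named at that level.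

Take the carbon-carbon bond to begin with. The optimised reactant has C7-C5 at 1.54 Å in the reactant, and the saddle point has C7-C5 at 2.06 Å at the transition state. On this distance, the forecast of 2.15 Å for C7-C5 is 0.09 Å longer than the calculated value and counts as a hit.

Next comes the hydrogen. The ring ether shows C5-H5 at 1.09 Å in the reactant, and the computed saddle point shows C5-H5 at 1.27 Å at the transition state. The forecast of 1.45 Å for C5-H5 is 0.18 Å longer than the calculated value. For the hydrogen's position between the two carbons, C7-H5 at the transition state, 1.29 Å, and C5-H5, 1.27 Å, are about the same.

The bond orders describe the same picture in another currency. For the two bonds that break, the bond order of C5-H5 at the transition state, 0.51, and that of C7-C5, 0.54, are about the same. The new bond carries a bond order of 0.42 for C7-H5 at the transition state. Expressed as shares of the change between reactant and product, C7-H5 has made 44% of its change in bond order, C5-H5 has made 47% of its change in bond order, and C7-C5 has made 46% of its change in bond order. On average the three forming and breaking bonds stand at 46% of their change in bond order. As to where that places the saddle point, the blind forecast that the transition state would be late does not hold: this is a central transition state.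

Now the energies. For the product, the calculation finds a reaction energy that comes to 46.2 kcal/mol. The back reaction, which closes the ring again, faces a reverse barrier of 37.2 kcal/mol above the product. In the forward direction the ring opening has an 83.4 kcal/mol barrier above the reactant. Concerning that height, the blind forecast of 85.0 kcal/mol for the barrier lies 1.6 kcal/mol over the calculated value and counts as a hit.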